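`CN1[CH2:8][CH:9]=[C:4](c2cccc([N+](=O)[O-])c2)[CH2:3]1`

The bonds H8-H3, H8-C8 and C3-H3 are the ones to be made and broken in `CN1[CH2:8][CH:9]=[C:4](c2cccc([N+](=O)[O-])c2)[CH2:3]1>>Cn1[cH:8][cH:9][c:4](-c2cccc([N+](=O)[O-])c2)[cH:3]1.[H][H]`. The step drawn here, read from left to right, is a loss of dihydrogen from a five-membered ring (a 1,4-elimination across the ring). The reactant `CN1[CH2:8][CH:9]=[C:4](c2cccc([N+](=O)[O-])c2)[CH2:3]1` is a five-membered ring of one nitrogen and four carbons, read round as the nitrogen, C8, C9, C4 and C3. The ring nitrogen carries a methyl group and is bonded to C8 and to C3, and it bears no hydrogen. C8 and C3 are both methylene carbons: C8 bears H8 and one unnamed hydrogen, and C3 bears H3 and one unnamed hydrogen. These two carbons are not neighbours; the nitrogen lies between them on one side of the ring, and C9 and C4 lie between them on the other. The one double bond of the ring joins C9 and C4. C9 bears a single hydrogen. C4 bears no hydrogen and carries a phenyl ring, which has a nitro group at the meta position relative to its bond to C4. Two bonds break, H8-C8 and C3-H3, and one forms, H8-H3, which joins the two named hydrogens in dihydrogen, `[H][H]`. Within the ring, C8-C9 rises to a double bond, C4-C3 rises to a double bond, and C9-C4 drops to a single bond. The new ring of `Cn1[cH:8][cH:9][c:4](-c2cccc([N+](=O)[O-])c2)[cH:3]1` is a pyrrole with double bonds C8-C9 and C4-C3, and C8 and C3 now bear one hydrogen each. On geometries from B3LYP-D3(BJ)/def2-SVP throughout: electronic energies in the gas phase, with barriers from the reactant at its lowest located minimum. +0.8 kcal/mol: by so much this step's barrier moves from B3LYP-D3(BJ)/def2-SVP, 45.6 kcal/mol, to B3LYP-D3(BJ)/def2-TZVP, 46.4 kcal/mol. Over 149 steps of the class, computed alike, that change has a median of +0.9 kcal/mol; its middle eight tenths run from +0.3 kcal/mol to +1.7 kcal/mol: this step lies inside that span. A next step of this class computed alike: its barrier at B3LYP-D3(BJ)/def2-SVP plus the class's median, give or take 0.8 kcal/mol, is what to expect at B3LYP-D3(BJ)/def2-TZVP: it held in eight of ten or more of these steps. On this step itself 45.6 kcal/mol with the median added gives 46.5 kcal/mol, 0.1 kcal/mol from the 46.4 kcal/mol at B3LYP-D3(BJ)/def2-TZVP: within that allowance.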